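`[CH3:8][c:7]1[n:1][cH:9][o:10][cH:3]1`

Two bonds have to form, C3-H8 and C8-C3, and two have to break, C8-H8 and C3-O10. The starting molecule is `[CH3:8][c:7]1[n:1][cH:9][o:10][cH:3]1`, a five-membered ring of C7, N1, C9, O10 and C3 that carries a methyl group, C8, on C7. The outcome is `[CH2:3]1[C:7](=[N:1][CH:9]=[O:10])[CH2:8]1`.

What does each atom end up doing? H8 leaves the methyl carbon C8 and is taken over by the ring carbon C3. C3 lets go of the ring oxygen O10 and is joined to C8. C7 is already bonded to both C3 and C8, so a three-membered ring of C3, C7 and C8 closes while the five-membered ring opens.

What becomes of the rest of the old ring? N1, C9 and O10 stay linked as a chain that hangs from C7. In the drawn product, C7-N1 is a double bond and O10 is the oxygen of a formyl group on N1.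

Where do the geometries come from? The saddle point and the minima on both sides of it were optimised at one level, and every other level is a single point on those structures. As for the convention of the energies, the level is B3LYP-D3(BJ)/def2-SVP in the gas phase and the energies are given in electronic energy, unless something else is named; a barrier is counted from the minimum at the reactant end of the path.

How high is the climb for a step that moves a hydrogen, opens one ring and closes another? The optimisation's own level yields a 93.9 kcal/mol barrier in electronic energy above the minimum at the reactant end of the path at B3LYP-D3(BJ)/def2-SVP in the gas phase. And where does the product lie against the reactant? The same calculation finds a reaction energy in electronic energy between the minima at the two ends of the path at B3LYP-D3(BJ)/def2-SVP in the gas phase that comes to 39.1 kcal/mol.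

What remains when the dispersion term is left out? The single points then give a 94.1 kcal/mol barrier in electronic energy above the minimum at the reactant end of the path at B3LYP/def2-SVP//B3LYP-D3(BJ)/def2-SVP in the gas phase. Between the two ends of the path they give a reaction energy in electronic energy between the minima at the two ends of the path at B3LYP/def2-SVP//B3LYP-D3(BJ)/def2-SVP in the gas phase that comes to 38.8 kcal/mol. For the term itself, at B3LYP-D3(BJ)/def2-SVP, in electronic energy, the D3(BJ) dispersion term moves the barrier, counted from the minimum at the reactant end of the path, by 0.2 kcal/mol, which counts as about the same.

What does the third level say of the same saddle point? Its single points come out with a 93.3 kcal/mol barrier in electronic energy above the minimum at the reactant end of the path at ωB97M-V/def2-TZVP//B3LYP-D3(BJ)/def2-SVP in the gas phase. For the product they come out with a reaction energy in electronic energy between the minima at the two ends of the path at ωB97M-V/def2-TZVP//B3LYP-D3(BJ)/def2-SVP in the gas phase that comes to 39.5 kcal/mol. As for the shift, set against B3LYP-D3(BJ)/def2-SVP, ωB97M-V/def2-TZVP//B3LYP-D3(BJ)/def2-SVP moves the barrier, counted from the minimum at the reactant end of the path, by 0.6 kcal/mol, which counts as about the same, both in electronic energy in the gas phase.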